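What is the barrier of the step below, and which quantity does the word stand for in each case?

In the ring of `CC(C)[C:4]1=[C:1](C)[CH2:3][O:9][C:7](=O)[CH2:2]1`, C4 carries the isopropyl group and C1 the methyl group, and a double bond joins these two atoms; C3 is a methylene carbon bonded to the ring oxygen O9, and C2 is a methylene carbon bonded to the carbonyl carbon C7. The step as drawn is `CC(C)[C:4]1=[C:1](C)[CH2:3][O:9][C:7](=O)[CH2:2]1>>CC(C)[C:4]([C:1](C)=[CH2:3])=[CH2:2].O=[C:7]=[O:9]`. The step drawn here, read from left to right, is a retro-hetero-Diels-Alder loss of carbon dioxide from a 3,6-dihydro-2-pyranone to a diene. C2-C7 and C3-O9 break, C2-C4, C1-C3 and O9-C7 each rise to a double bond, and C4-C1 drops to a single bond.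

The forecaster pictured a single transition state that stretches both breaking bonds at once. The forecaster reasoned that lengthening two single bonds at once should demand forcing thermal conditions, and that the methyl and isopropyl groups should reduce the barrier somewhat. The forecaster concluded that the step should be downhill, with the new carbon-oxygen double bond outweighing the two lost single bonds. It also expected the groups on the inner diene carbons to twist the diene and limit that gain.

Energies are given in electronic energy at ωB97M-V/def2-TZVP//B3LYP-D3(BJ)/def2-SVP in the gas phase, unless something else is named, and a barrier is counted from the reactant at its lowest located minimum. For this step the calculation gives a 44.0 kcal/mol barrier in electronic energy above the reactant at its lowest located minimum at ωB97M-V/def2-TZVP//B3LYP-D3(BJ)/def2-SVP in the gas phase. The blind forecast of 42.0 kcal/mol for the barrier in electronic energy above the reactant at its lowest located minimum at ωB97M-V/def2-TZVP//B3LYP-D3(BJ)/def2-SVP in the gas phase lies 2.0 kcal/mol under the calculated value and counts as a hit.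

Now the other kinds of energy for the same saddle point. The first stop is a 41.8 kcal/mol barrier in electronic energy with zero-point energy above the reactant at its lowest located minimum at ωB97M-V/def2-TZVP//B3LYP-D3(BJ)/def2-SVP in the gas phase. Then comes a 41.8 kcal/mol barrier in enthalpy above the reactant at its lowest located minimum at ωB97M-V/def2-TZVP//B3LYP-D3(BJ)/def2-SVP in the gas phase. The free energy of activation is the difference in Gibbs free energy between the saddle point and the reactant, the quantity that enters the rate of a step. Here the climb comes to a 42.1 kcal/mol barrier in free energy (harmonic, 1 atm) above the reactant at its lowest located minimum at ωB97M-V/def2-TZVP//B3LYP-D3(BJ)/def2-SVP in the gas phase. Next stands a 41.9 kcal/mol barrier in free energy (low modes after Grimme, 1 atm) above the reactant at its lowest located minimum at ωB97M-V/def2-TZVP//B3LYP-D3(BJ)/def2-SVP in the gas phase. The change of standard state brings a 42.1 kcal/mol barrier in free energy (harmonic, 1 M) above the reactant at its lowest located minimum at ωB97M-V/def2-TZVP//B3LYP-D3(BJ)/def2-SVP in the gas phase, and alongside it stands a 41.9 kcal/mol barrier in free energy (low modes after Grimme, 1 M) above the reactant at its lowest located minimum at ωB97M-V/def2-TZVP//B3LYP-D3(BJ)/def2-SVP in the gas phase.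

The same geometries can also be taken to other levels of theory. The barrier in electronic energy above the reactant at its lowest located minimum in the gas phase, always with the saddle point and the minima on both sides as optimised at B3LYP-D3(BJ)/def2-SVP, comes to 38.6 kcal/mol at B3LYP-D3(BJ)/def2-SVP, 35.8 kcal/mol at B3LYP-D3(BJ)/def2-TZVP, 47.1 kcal/mol at M06-2X/6-31G(d), 45.3 kcal/mol at M06-2X/def2-TZVP and 44.0 kcal/mol at ωB97M-V/def2-TZVP. Each value can then be set against the one from the optimisation itself. Set against B3LYP-D3(BJ)/def2-SVP, B3LYP-D3(BJ)/def2-TZVP//B3LYP-D3(BJ)/def2-SVP lowers the barrier, counted from the reactant at its lowest located minimum, by 2.8 kcal/mol, both in electronic energy in the gas phase. In the same comparison, set against B3LYP-D3(BJ)/def2-SVP, M06-2X/6-31G(d)//B3LYP-D3(BJ)/def2-SVP raises the barrier, counted from the reactant at its lowest located minimum, by 8.5 kcal/mol, both in electronic energy in the gas phase. The third such pair is this: set against B3LYP-D3(BJ)/def2-SVP, M06-2X/def2-TZVP//B3LYP-D3(BJ)/def2-SVP raises the barrier, counted from the reactant at its lowest located minimum, by 6.7 kcal/mol, both in electronic energy in the gas phase.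

The remaining question is where the step leads. The path closes with a 0.7 kcal/mol reaction energy in electronic energy between the minima at the two ends of the path at B3LYP-D3(BJ)/def2-SVP in the gas phase. Beside it stands a 0.8 kcal/mol reaction energy in electronic energy between the minima at the two ends of the path at ωB97M-V/def2-TZVP//B3LYP-D3(BJ)/def2-SVP in the gas phase. The third figure is a 4.1 kcal/mol reaction energy in electronic energy between the separate, relaxed molecules of the two sides at ωB97M-V/def2-TZVP//B3LYP-D3(BJ)/def2-SVP in the gas phase. The blind forecast of -8.0 kcal/mol for the reaction energy in electronic energy between the separate, relaxed molecules of the two sides at ωB97M-V/def2-TZVP//B3LYP-D3(BJ)/def2-SVP in the gas phase lies 12.1 kcal/mol under the calculated value.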